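Which groups sit on the reacting atoms? In `[CH:5]#[N+:2][CH2-:3]`, C5 is a terminal carbon with one hydrogen, tied by a triple bond to N2, which bears a formal positive charge. C3 is a methylene end with a formal negative charge. In `COc1cccc([C:9]#[C:8]C)c1`, C8 carries a methyl group and C9 carries an aryl ring with a methoxy group meta to the alkyne. The product side is the single molecule `COc1cccc([C:9]2=[C:8](C)[CH2:3][N:2]=[CH:5]2)c1`.

The step drawn here, read from left to right, is a 1,3-dipolar cycloaddition of a nitrile ylide to an alkyne.

Which bonds are new on the product side? C5-C9 forms, joining the terminal carbon of the ylide to the aryl-bearing alkyne carbon. C3-C8 forms, joining the methylene end to the methyl-bearing alkyne carbon.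

What is gone from the reactant side? Both triple bonds are gone. C9-C8 is a triple bond in the alkyne and a double bond in the product, and the carbon-nitrogen triple bond at C5 is a double bond on the product side. The two formal charges are gone as well: N2 and C3 are neutral as drawn.

What do the new bonds close? The product holds a new five-membered ring with one nitrogen in it.

The class is one in which two molecules become one; the two reaction energies told here are taken between the separate, relaxed molecules of the two sides, as the product side's energy less the reactant side's; a single level serves throughout, B3LYP-D3(BJ)/def2-SVP in the gas phase, for geometries and harmonic frequencies too; each species counts as an ideal gas at 1 atm, 298.15 K.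

This step has an electronic reaction energy of -89.3 kcal/mol; in free energy it stands at -68.8 kcal/mol: a correction of +20.5 kcal/mol.

The entropy term alone comes to +16.3 kcal/mol: the product is one molecule where two moved and turned freely, and that motion is now vibration; beside the entropy term stands +4.2 kcal/mol of zero-point energy and thermal enthalpy.

Over all 22,021 computed steps in which two molecules become one, whatever their class, none larger than 28 non-hydrogen atoms, the median correction is +18.1 kcal/mol, four in five from +16.1 kcal/mol to +19.7 kcal/mol; without a class to go by, the estimate is the electronic reaction energy plus 18.1 kcal/mol, give or take 2.0 kcal/mol. That margin comes from the classes counted, most of them cycloadditions, and does not hold for every class: many steps that join two molecules add only about 15 kcal/mol.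

Set apart as this class, 296 counted steps show a median correction of +19.5 kcal/mol, with +18.7 kcal/mol to +20.5 kcal/mol for four in five; the step told here stands at the upper end of that range.

The finer rule puts the reaction energy in free energy of a further step of the class at its electronic reaction energy plus 19.5 kcal/mol, margin 1.0 kcal/mol, as far as that range reaches from the median; neither margin says how accurate a reaction energy is at this level: each measures the spread of the correction.

Here the rule by the count of molecules yields -71.2 kcal/mol and the calculation -68.8 kcal/mol: a gap of 2.4 kcal/mol, outside that rule's margin of 2.0 kcal/mol.

The class's rule on this step: -89.3 kcal/mol plus 19.5 kcal/mol gives -69.8 kcal/mol, 1.0 kcal/mol from the computed -68.8 kcal/mol, inside the class's margin of 1.0 kcal/mol; of the two the class's rule lands nearer.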